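For `N#C[CH2:4]/[CH:7]=[CH:3]\[CH:1]=[CH2:6]>>N#C/[CH:4]=[CH:7]\[CH:3]=[CH:1]/[CH3:6]`, how far along its path does the saddle point lie, and does this step stand with the rest of its class?

Let us begin with what has to be made and what has to be broken. H4-C6 is the new bond, and it forms at the end carbon of the chain. H4-C4 is the bond that breaks, at the carbon that carries the cyano group. One hydrogen, H4, changes its partner, and that is the whole list of bonds made and broken: one forms, one breaks.

Now read the two structures atom by atom. The reactant is an open chain of five labelled carbons, C4, C7, C3, C1 and C6, with the cyano group on C4 at one end and a methylene end at C6. C4 holds two hydrogens, H4 and a second one. The chain has its two double bonds at C7-C3 and C1-C6, with a single bond at C3-C1 between them. The double bond C7-C3 is drawn cis, with C4 and C1 on the same side of it. The product has the same five carbons in the same sequence, and the cyano group is still on C4. Its double bonds stand at C4-C7 and C3-C1, both drawn cis, and C6 is now a methyl end that holds the former H4.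

As drawn, from left to right, this step is a [1,5]-sigmatropic hydrogen shift.

Walk along the chain from C4 to C6 and each link changes. C4-C7 rises to a double bond, C7-C3 drops to a single bond, C3-C1 rises to a double bond, and C1-C6 drops to a single bond. So both double bonds move one place along the chain, toward the cyano group. Now look at what the reacting atoms bear. The one group other than hydrogen on any of them is the cyano group, and it stands on the carbon that gives up H4. C6, which receives H4, bears two hydrogens in the reactant and three in the product. C7, C3 and C1 each carry one hydrogen in both structures. C4 keeps one hydrogen in the product, next to its cyano group.

Counted from the minimum at the reactant end of the path, the energies are electronic, at B3LYP-D3(BJ)/def2-SVP in the gas phase; how far a bond has come is measured by the share made of its change in Wiberg bond order from end to end of the path. The barrier comes to 30.6 kcal/mol, the reaction energy to -6.1 kcal/mol. The saddle point in numbers: H4-C6 1.43 Å (bond order 0.46) and H4-C4 1.46 Å (bond order 0.43). On the mean the two forming and breaking bonds have come 50% of their way at the saddle point; the 508 steps of its class computed alike show a median of 49%, eight of ten between 47% and 51%: this step lies at the upper edge of that span, within a point of its end. These steps split at their median reaction energy, -3.4 kcal/mol: the half with the lower reaction energies has its saddle points at a median of 49%, the other half at 50%: within a point of each other: in this class the two halves do not part; this step is of the half with the lower reaction energies. Three classes, computed alike and ordered by their median reaction energies, each with that median and, behind it, the median of how far the bonds have come at its saddle points: 1,461 steps of the kind a 1,3-dipolar cycloaddition of a nitrile oxide to an alkene: -34.6 kcal/mol, 26%; 209 steps of the kind a four-electron ring opening of a 2H-oxete: -27.6 kcal/mol, 48%; this step's own class, 508 steps: -3.4 kcal/mol, 49%. A next step of this step's class has 2 points to allow for around the class's median: eight of ten or more of its steps keep within that. At the more reliable ωB97M-V/def2-TZVP the median reaction energy for the 1,3-dipolar cycloaddition of a nitrile oxide to an alkene would be about -45 kcal/mol in place of -34.6 kcal/mol.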